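Look at the drawn reaction: `C[C:1](C#N)=[N+:3]=[N-:5].COC[C:9]#[N:8]>>COC[C:9]1=[N:8][N:5]=[N:3][C@@:1]1(C)C#N`. C1 carries a methyl group and a cyano group, and it is doubly bonded to N3, the middle nitrogen of the diazo unit, with N5 at the end. On the other side, C9 carries a methoxymethyl group and is triply bonded to N8. The step drawn here, read from left to right, is a 1,3-dipolar cycloaddition of a diazo compound to a cyano group. For the names you will need, partner A is `C[C:1](C#N)=[N+:3]=[N-:5]`, which bears C1, N3 and N5, and partner B is `COC[C:9]#[N:8]`, which bears N8 and C9.

Which bonds have to change? Two bonds form: C1-C9 and N5-N8. The product ring has five atoms. C1-N3 drops to a single bond. C9-N8 is drawn triple on the left and double on the right, and N3-N5 is drawn double on both sides. So what do you want to ask? What does the transition state look like, which partner gives electrons, what does it cost to bend each partner into shape, and how high is the barrier?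

Go to the saddle point, which has a single imaginary frequency of 455i cm-1. The optimised structure has 2.00 Å for C1-C9 and 2.17 Å for N5-N8 at the transition state. Along the path the bonds change in one stage.

For the progress of the bonds, bond orders are Wiberg bond orders in the IAO basis and charges are IAO charges, at B3LYP-D3(BJ)/def2-SVP. How far has each new bond come? The bond order of C1-C9 at the transition state, 0.44, is larger than that of N5-N8, 0.33. C1-C9 has covered 46% of the way to its product bond order at the transition state, and N5-N8 has covered 33% of the way to its product bond order. Where does that place the saddle point? This is an early transition state. And the bonds already present in the partners? You find C1-N3 with a bond order of 1.09 at the transition state, C9-N8 with a bond order of 2.44 and N3-N5 with a bond order of 2.35.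

Now, which partner gives electrons? Start with the frontier orbitals: the gap from the HOMO of partner A to the LUMO of partner B at B3LYP-D3(BJ)/def2-SVP, 6.8 eV, is larger than the gap from the HOMO of partner B to the LUMO of partner A at B3LYP-D3(BJ)/def2-SVP, 5.7 eV. Then look at the two ends of the new nitrogen link. Partner A holds N5 with a charge of -0.08 e at the reactant end of the path and N5 with a charge of 0.03 e at the transition state. Partner B holds N8 with a charge of -0.25 e at the reactant end of the path and N8 with a charge of -0.28 e at the transition state.

What does the bending cost? For the energies, note that unless something else is named, an energy here is an electronic energy with zero-point energy at ωB97M-V/def2-TZVP on geometries from B3LYP-D3(BJ)/def2-SVP in the gas phase and a barrier is counted from the separated molecules. Here the two partners differ: the electronic distortion energy of partner B at B3LYP-D3(BJ)/def2-SVP in the gas phase, 11.4 kcal/mol, is smaller than that of partner A, 26.8 kcal/mol. Set against that cost stands an electronic interaction energy of -19.4 kcal/mol between the two distorted partners at the transition state at B3LYP-D3(BJ)/def2-SVP in the gas phase.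

How high is the barrier, then? The calculation gives a 22.9 kcal/mol barrier above the separated molecules, in electronic energy with zero-point energy at ωB97M-V/def2-TZVP//B3LYP-D3(BJ)/def2-SVP in the gas phase. And where does the step end? It ends with a -8.1 kcal/mol reaction energy between the separate, relaxed molecules of the two sides, in electronic energy with zero-point energy at ωB97M-V/def2-TZVP//B3LYP-D3(BJ)/def2-SVP in the gas phase.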